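`COC[S@:1](=O)[O:7][CH2:6][CH:8]=[CH2:5]`

As drawn, sulfur S1 carries three groups: a methoxymethyl group bound through its methylene carbon, a doubly bonded oxygen, and O7. O7 in turn carries the allyl chain, with C6 as its methylene end, C8 as its middle carbon and C5 as the terminal alkene carbon. The reaction as drawn is `COC[S@:1](=O)[O:7][CH2:6][CH:8]=[CH2:5]>>COC[S@@:1](=O)([CH2:5][CH:8]=[CH2:6])=[O:7]`.

What has to change between the two sides? C5-S1 forms and C6-O7 breaks. In the same step C5-C8 drops to a single bond, C8-C6 rises to a double bond and O7-S1 rises to a double bond. Sulfur thus ends up holding the allyl chain through its other end, and O7 stays on sulfur as a second doubly bonded oxygen. The step drawn here, read from left to right, is a [2,3] rearrangement of an allyl sulfinate to an allyl sulfone. At the saddle point the reacting atoms form a ring of five atoms.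

Where do the structures come from? The saddle point and the minima on both sides were optimised at B3LYP-D3(BJ)/def2-SVP in gas phase. Every other level named here is a single point on those geometries.

How high is the barrier of this step, and what number does each level put on it? The level is B3LYP-D3(BJ)/def2-SVP in the gas phase and the energies are given in electronic energy, unless something else is named; a barrier is counted from the reactant at its lowest located minimum. The step has a 33.7 kcal/mol barrier in electronic energy above the reactant at its lowest located minimum at B3LYP-D3(BJ)/def2-SVP in the gas phase.

The basis set is the first thing to exchange. One single point gives a 30.9 kcal/mol barrier in electronic energy above the reactant at its lowest located minimum at B3LYP-D3(BJ)/6-31G(d)//B3LYP-D3(BJ)/def2-SVP in the gas phase. A second one gives a 26.2 kcal/mol barrier in electronic energy above the reactant at its lowest located minimum at B3LYP-D3(BJ)/def2-TZVP//B3LYP-D3(BJ)/def2-SVP in the gas phase.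

Next come the levels with another functional in their names. The first of them gives a 35.1 kcal/mol barrier in electronic energy above the reactant at its lowest located minimum at PBE0-D3(BJ)/def2-SVP//B3LYP-D3(BJ)/def2-SVP in the gas phase. The last of them gives a 37.0 kcal/mol barrier in electronic energy above the reactant at its lowest located minimum at ωB97X-D/6-311+G(d,p)//B3LYP-D3(BJ)/def2-SVP in the gas phase.

Where does the sulfone lie relative to the sulfinate at these same levels? The level of the geometry has a reaction energy of 1.2 kcal/mol in electronic energy between the separate, relaxed molecules of the two sides at B3LYP-D3(BJ)/def2-SVP in the gas phase. The two exchanged basis sets give a reaction energy of -3.0 kcal/mol in electronic energy between the separate, relaxed molecules of the two sides at B3LYP-D3(BJ)/6-31G(d)//B3LYP-D3(BJ)/def2-SVP in the gas phase and a reaction energy of -12.8 kcal/mol in electronic energy between the separate, relaxed molecules of the two sides at B3LYP-D3(BJ)/def2-TZVP//B3LYP-D3(BJ)/def2-SVP in the gas phase. The two remaining levels give a reaction energy of -2.9 kcal/mol in electronic energy between the separate, relaxed molecules of the two sides at PBE0-D3(BJ)/def2-SVP//B3LYP-D3(BJ)/def2-SVP in the gas phase and a reaction energy of -4.3 kcal/mol in electronic energy between the separate, relaxed molecules of the two sides at ωB97X-D/6-311+G(d,p)//B3LYP-D3(BJ)/def2-SVP in the gas phase.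

How large is each gap in the barrier, measured from the level of the geometry and taken in the same order? For the first exchanged basis set, set against B3LYP-D3(BJ)/def2-SVP, B3LYP-D3(BJ)/6-31G(d)//B3LYP-D3(BJ)/def2-SVP lowers the barrier, counted from the reactant at its lowest located minimum, by 2.8 kcal/mol, both in electronic energy in the gas phase. For the second, set against B3LYP-D3(BJ)/def2-SVP, B3LYP-D3(BJ)/def2-TZVP//B3LYP-D3(BJ)/def2-SVP lowers the barrier, counted from the reactant at its lowest located minimum, by 7.5 kcal/mol, both in electronic energy in the gas phase. Turning to the next functional, set against B3LYP-D3(BJ)/def2-SVP, PBE0-D3(BJ)/def2-SVP//B3LYP-D3(BJ)/def2-SVP raises the barrier, counted from the reactant at its lowest located minimum, by 1.4 kcal/mol, both in electronic energy in the gas phase. For the last level in the series, set against B3LYP-D3(BJ)/def2-SVP, ωB97X-D/6-311+G(d,p)//B3LYP-D3(BJ)/def2-SVP raises the barrier, counted from the reactant at its lowest located minimum, by 3.3 kcal/mol, both in electronic energy in the gas phase. Outside that comparison, ωB97M-V/def2-TZVP, which benchmarks usually find more accurate, gives this step a barrier of 34.6 kcal/mol and a reaction energy of -13.0 kcal/mol on the same geometries.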